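`C[N:3]=[C:8]=[N:2]c1ccc([N+](=O)[O-])cc1.[O:5]=[CH:9][OH:4]`

N2-H4 and C8-O5 have to be made and O4-H4 has to be broken in `C[N:3]=[C:8]=[N:2]c1ccc([N+](=O)[O-])cc1.[O:5]=[CH:9][OH:4]>>C/[N:3]=[C:8](/[NH:2]c1ccc([N+](=O)[O-])cc1)[O:5][CH:9]=[O:4]`. As drawn, from left to right, this step is an addition of a carboxylic acid to a carbodiimide over a ring of six, giving the O-acylisourea. The left side holds two molecules. In the carbodiimide `C[N:3]=[C:8]=[N:2]c1ccc([N+](=O)[O-])cc1`, the central carbon C8 is double-bonded to both nitrogens, N2 and N3; N3 bears a methyl group and N2 bears a para-nitrophenyl group. The acid `[O:5]=[CH:9][OH:4]` is formic acid: C9 carries one hydrogen, a double bond to O5 and a single bond to O4, and O4 bears H4. The right side holds one molecule, `C/[N:3]=[C:8](/[NH:2]c1ccc([N+](=O)[O-])cc1)[O:5][CH:9]=[O:4]`. H4 passes from O4 to N2, where N2-H4 is a new bond, and O4-H4 is lost. O5, the carbonyl oxygen of the acid, forms the new bond to C8, and the oxygen that bore H4 stays off C8. The ring of the addition runs through N2, C8, O5, C9, O4 and H4. C9-O4 rises to a double bond and O5-C9 drops to a single bond. O4 is the carbonyl oxygen of the product, and O5 is the bridge between C9 and C8. N2-C8 drops to a single bond, and N2 in the product has three partners: C8, the former H4 and the para-nitrophenyl group. C8 in the product also has three partners: N2, O5 and N3, the last of these by a double bond. One set of geometries, optimised at B3LYP-D3(BJ)/def2-SVP, serves both levels; each reaction energy is taken between the separate, relaxed molecules of the two sides; all energies are electronic energies in the gas phase. At B3LYP/def2-SVP this step's reaction energy is -14.6 kcal/mol; at B3LYP-D3(BJ)/def2-SVP it is -19.6 kcal/mol; the shift is -5.0 kcal/mol. In this class, with 71 steps counted, shifts run from -6.2 kcal/mol to -4.8 kcal/mol in eight cases of ten, with a median of -5.4 kcal/mol; this step is not among those counted; it lies inside that span. With a further step of this class in hand, the class's rule gives that step's reaction energy at B3LYP-D3(BJ)/def2-SVP as the one at B3LYP/def2-SVP less 5.4 kcal/mol; 0.8 kcal/mol is the margin (how far that span reaches from its median); the margin is on the shift between the two levels alone, not on how accurate either level is. For this step the rule yields -14.6 kcal/mol less 5.4 kcal/mol, that is -20.0 kcal/mol; at B3LYP-D3(BJ)/def2-SVP the calculation gives -19.6 kcal/mol, 0.4 kcal/mol away, inside the margin; without the median shift the two values lie 5.0 kcal/mol apart.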